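`C1CC1[C:5](/[CH:4]=[CH:8]\[CH:1]=[CH2:6])=[O:7]`

Student: When this dienone closes to the ring ether, what happens to the bonds along the way, and where on the path does the top of the hill lie?

Let us begin with the bonds themselves. One bond has to be made: C6-O7 forms, joining the terminal methylene carbon of the chain to the carbonyl oxygen. Nothing is broken outright. The remaining changes are shifts of bond order along the chain between those two atoms. C6-C1 drops to a single bond, C1-C8 rises to a double bond, C8-C4 drops to a single bond, C4-C5 rises to a double bond, and C5-O7 drops to a single bond. You can check all of this on the drawings. The starting material is `C1CC1[C:5](/[CH:4]=[CH:8]\[CH:1]=[CH2:6])=[O:7]`, an open chain that runs from C6 through C1, C8, C4 and C5 to O7, with a cyclopropyl group on C5. The product is `C1CC1[C:5]1=[CH:4][CH:8]=[CH:1][CH2:6][O:7]1`, a six-membered ring made of those same six atoms, with the cyclopropyl group still attached to C5 and untouched.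

The drawings leave several things open. How far apart are C6 and O7 at the start of the stretch in which the bonds change, and what has the molecule already paid in energy there? Where on that stretch does the transition state lie? Do the six changes happen in one go or in separate phases? And how high is the barrier?

To answer these we need two conventions. For energies, the level is B3LYP-D3(BJ)/def2-SVP in the gas phase and the energies are given in electronic energy, unless something else is named; a barrier is counted from the minimum at the reactant end of the path. For the bonding, the bond orders are of Wiberg's kind, in the IAO basis.

Now walk the path from the reactant end, keeping your eye on the gap between the methylene carbon and the oxygen, the only place where a new link appears. The calculation finds that at 1% of the stretch of the path in which the bonds change the electronic energy at B3LYP-D3(BJ)/def2-SVP in the gas phase is 11.7 kcal/mol above the minimum at the reactant end of the path, with C6-O7 at 2.31 Å (bond order 0.10).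

Next, look for the summit, and again watch the same pair of atoms. In the computed path at 45% of that stretch the energy is 17.3 kcal/mol, with C6-O7 at 1.96 Å (bond order 0.39). That is the saddle point itself: the transition state lies at 45% of the stretch of the path in which the bonds change. As for its character, judged by how far the bond changes have come, the transition state is early.

You may ask how this compares with the progress of the new bond. On that count, C6-O7 is half changed at 53% of the stretch of the path in which the bonds change.

Then the question of sequence among the six changes. Here the answer is that along the path the bonds change in one stage.

What remains is the height of the hill, which you asked about at the outset. The ring closure has a 17.3 kcal/mol barrier in electronic energy above the minimum at the reactant end of the path at B3LYP-D3(BJ)/def2-SVP in the gas phase. A second evaluation of the energy gives a 17.3 kcal/mol barrier in electronic energy above the minimum at the reactant end of the path at ωB97M-V/def2-TZVP//B3LYP-D3(BJ)/def2-SVP in the gas phase.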